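Question: what does "the barrier" mean for the addition of `CC#[N+][O-]` to `C=CSC`, and which numbers can stand for it?

Start with the drawn structures, `C[C:2]#[N+:1][O-:6].CS[CH:8]=[CH2:4]>>CS[C@@H:8]1[C:2](C)=[N:1][O:6][CH2:4]1`. C2 carries a methyl group and is joined to N1, which bears the formal positive charge; O6 bears the negative one. In the alkene, C8 carries the methylthio group and C4 is a plain methylene end. C2-C8 forms and O6-C4 forms, so a ring closes. The product `CS[C@H]1CON=C1C` is a ring of five atoms in which the methylthio carbon stands next to the methyl-bearing carbon.

The forecaster reasoned that the sulfur group pushes electron density toward the terminal carbon, so that the dipole carbon would normally attach there. It reasoned that the orientation asked about is the reverse one, so that the sulfur group should help less. The forecaster thought that the methyl group on the dipole adds some hindrance, and it expected a barrier a little above that of the other orientation. For the reaction energy the forecaster argued that two new sigma bonds should outweigh the conjugation with sulfur that the alkene gives up.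

Now the energies need a convention: what follows is electronic energy at ωB97M-V/def2-TZVP on geometries from B3LYP-D3(BJ)/def2-SVP in the gas phase wherever nothing else is named, with each barrier counted from the separated molecules. The calculation finds a barrier of 16.4 kcal/mol in electronic energy above the separated molecules at ωB97M-V/def2-TZVP//B3LYP-D3(BJ)/def2-SVP in the gas phase. On this barrier, the blind forecast of 15.0 kcal/mol for the barrier in electronic energy above the separated molecules at ωB97M-V/def2-TZVP//B3LYP-D3(BJ)/def2-SVP in the gas phase lies 1.4 kcal/mol under the calculated value and counts as a hit. The ring closure comes with a reaction energy in electronic energy between the separate, relaxed molecules of the two sides at ωB97M-V/def2-TZVP//B3LYP-D3(BJ)/def2-SVP in the gas phase that comes to -47.3 kcal/mol. The blind forecast of -45.0 kcal/mol for the reaction energy in electronic energy between the separate, relaxed molecules of the two sides at ωB97M-V/def2-TZVP//B3LYP-D3(BJ)/def2-SVP in the gas phase lies 2.3 kcal/mol over the calculated value.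

Next, the kind of energy. With the vibrations of the ground level included, going from electronic energy to electronic energy with zero-point energy at B3LYP-D3(BJ)/def2-SVP in the gas phase moves the barrier, counted from the separated molecules, by 0.9 kcal/mol, which counts as about the same. The enthalpy of activation is the difference in enthalpy between the saddle point and the chosen starting point, that is, the electronic difference with zero-point and thermal terms added. For this step, going from electronic energy to enthalpy at B3LYP-D3(BJ)/def2-SVP in the gas phase moves the barrier, counted from the separated molecules, by 0.3 kcal/mol, which counts as about the same. The next step on the ladder is another matter: going from electronic energy to free energy (harmonic, 1 atm) at B3LYP-D3(BJ)/def2-SVP in the gas phase raises the barrier, counted from the separated molecules, by 12.3 kcal/mol. With the low modes treated separately, the same saddle point stands for a barrier of 29.2 kcal/mol in free energy (low modes after Grimme, 1 atm) above the separated molecules at ωB97M-V/def2-TZVP//B3LYP-D3(BJ)/def2-SVP in the gas phase. Changing the standard state yields a barrier of 27.3 kcal/mol in free energy (low modes after Grimme, 1 M) above the separated molecules at ωB97M-V/def2-TZVP//B3LYP-D3(BJ)/def2-SVP in the gas phase.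

Last, the starting point of the count. The two partners can form a complex, and from there the computed climb is a barrier of 21.9 kcal/mol in electronic energy above the complex of the two partners at ωB97M-V/def2-TZVP//B3LYP-D3(BJ)/def2-SVP in the gas phase. On the geometry level itself, counted from the complex of the two partners the barrier in electronic energy at B3LYP-D3(BJ)/def2-SVP in the gas phase is 7.8 kcal/mol higher than counted from the separated molecules. One caution: in a basis of this size each partner borrows the other's basis functions once the two are close, which lowers the complex and the transition state by a few kcal/mol against the separated molecules (basis-set superposition).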